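The forecaster saw the structures, the bonds that change, the level and the medium; it saw no number of the calculation. The reaction as drawn is `N#[C:5][C@H:3](O)[C@@H:7](N)[C:1](=O)O>>N/[CH:7]=[CH:3]/O.N#[C:5][C:1](=O)O`. In the reactant the cyano carbon C5 sits on C3, which also bears a hydroxyl group. C3 is joined to C7, which bears an amino group and the carboxyl carbon C1. C3-C5 breaks, C7-C1 breaks and C1-C5 forms, so the cyano group ends up on the carboxyl carbon. C3-C7 rises to a double bond. The two fragments are `N/C=C/O` and `N#CC(=O)O`.

The forecaster pictured one concerted motion through a four-membered ring of C3, C5, C1 and C7. It reasoned that two sigma bonds breaking while one forms would be costly. The forecaster thought that the bridging cyano carbon would be poorly set up for bonding to two centres at once. It argued that the incoming cyano carbon would have to approach a trigonal and electron-poor carboxyl carbon. The forecaster expected the hydroxyl and amino groups to stabilise the emerging double bond and to pull the cost down somewhat. For the geometry, C1-C5 should still be long in a stretched bridging arrangement. C7-C1 should be noticeably elongated past a normal single bond. The forecaster assumed that making and breaking would be advanced to a similar degree, so the transition state should sit in the middle of the path.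

The energy of the step is the natural place to begin the comparison. For the energies, what follows is electronic energy at M06-2X/def2-TZVP on geometries from B3LYP-D3(BJ)/def2-SVP in the gas phase wherever nothing else is named, with each barrier counted from the minimum at the reactant end of the path. The calculation puts the climb as follows: on the geometries optimised at B3LYP-D3(BJ)/def2-SVP, the saddle point's and those of the minima on both sides, the barrier in electronic energy above the minimum at the reactant end of the path in the gas phase comes to 75.9 kcal/mol at B3LYP-D3(BJ)/def2-SVP, 76.8 kcal/mol at ωB97M-V/def2-TZVP and 78.0 kcal/mol at M06-2X/def2-TZVP. The blind forecast of 55.0 kcal/mol for the barrier in electronic energy above the minimum at the reactant end of the path at M06-2X/def2-TZVP//B3LYP-D3(BJ)/def2-SVP in the gas phase was 23.0 kcal/mol too low. The overall energy change across the step is a reaction energy of 26.1 kcal/mol in electronic energy between the minima at the two ends of the path at M06-2X/def2-TZVP//B3LYP-D3(BJ)/def2-SVP in the gas phase.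

The geometry comes next, beginning with the new bond. The optimised structures have C1-C5 at 1.47 Å at the product end of the path and C1-C5 at 1.95 Å at the transition state. The forecast of 2.00 Å for C1-C5 was 0.05 Å too long, which counts as a hit. On the carboxyl side of the chain, the path has C7-C1 at 1.53 Å at the reactant end of the path and C7-C1 at 1.67 Å at the transition state. The forecast of 2.10 Å for C7-C1 was 0.43 Å too long. The remaining bond, the one to the cyano carbon, has C3-C5 at 1.48 Å at the reactant end of the path and C3-C5 at 2.47 Å at the transition state.

How far has each bond come? Here charges are IAO charges and bond orders are Wiberg bond orders in the IAO basis, at B3LYP-D3(BJ)/def2-SVP. The computed values are C1-C5 with a bond order of 0.49 at the transition state, C3-C5 with a bond order of 0.07 and C7-C1 with a bond order of 0.72. The carbon-carbon bond that stays in the chain has C3-C7 with a bond order of 1.11. The migrating carbon carries C5 with a charge of 0.10 e at the reactant end of the path and C5 with a charge of -0.14 e at the transition state, and its old partner carries C3 with a charge of 0.08 e at the reactant end of the path and C3 with a charge of 0.30 e at the transition state.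

Expressed as progress, C3-C5 has made 96% of its change in bond order, while C1-C5 has made 49% of its change in bond order. For the bond to the carboxyl carbon, C7-C1 has made 21% of its change in bond order. Bond by bond, making and breaking are less evenly advanced than the forecaster assumed. On average the three forming and breaking bonds stand at 56% of their change in bond order, with a synchronicity of 0.64 at the transition state. Along the path C3-C5 changes before C7-C1, and along the path C1-C5 lags behind C3-C5. The path runs in one stage. The blind forecast that the transition state would be central holds: this is a central transition state.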